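`[CH:7]#[N+:9][S-:2].CN(c1ccccc1)[C:1]#[N:4]>>CN(c1ccccc1)[c:1]1[s:2][n:9][cH:7][n:4]1`

`FC(F)(F)[C:7]#[N+:9][S-:2].CN(c1ccccc1)[C:1]#[N:4]>>CN(c1ccccc1)[c:1]1[s:2][n:9][c:7](C(F)(F)F)[n:4]1`

The two reactions shown share their class: either one, taken from left to right as drawn, is a 1,3-dipolar cycloaddition of a nitrile sulfide to a cyano group.

The hydrogen member and the trifluoromethyl member differ at a single place: C7 carries a hydrogen atom in the hydrogen member and a trifluoromethyl group, bonded through its carbon, in the trifluoromethyl member. On the left-hand side of each reaction stand two separate molecules. One is the nitrile sulfide, a chain of C7, N9 and S2 with a triple bond C7-N9, a formal positive charge on N9 and a formal negative charge on S2. The other, present in both members, is a cyano group, C1 triple-bonded to N4, with C1 attached to an amine nitrogen that also bears a methyl group and a phenyl group. On the right-hand side stands one molecule, and it contains a five-membered ring of two carbon atoms, two nitrogen atoms and one sulfur atom. The ring runs C1, S2, N9, C7, N4 and back to C1, and it carries no formal charges. In both members the right-hand side has two new bonds, C7-N4 and S2-C1. Gone are the triple bonds C7-N9 and N4-C1, and each of these pairs of atoms remains bonded within the ring. The changed group sits directly on an atom whose bonds change: on the left-hand side on C7, the end of the nitrile sulfide opposite S2, and on the right-hand side on the ring atom C7, between N9 and N4.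

The same structures, optimised at B3LYP-D3(BJ)/def2-SVP, are used for both kinds of energy, and the harmonic frequencies come from that level; both reaction energies are defined alike: the difference between the separate, relaxed molecules of the two sides, with the left-hand side subtracted; lower means more negative or less positive, and a lower member is named only where the two differ by more than 1.0 kcal/mol; what is compared throughout is the reaction energy at B3LYP-D3(BJ)/def2-SVP in the gas phase; in the free energies the temperature is 298.15 K and each molecule is an ideal gas at 1 atm; where two molecules become one, the free motion of two is traded for vibration in one, and the entropy so lost puts the reaction energy in free energy above the electronic one. The hydrogen member has a reaction energy of -61.4 kcal/mol in electronic energy, the trifluoromethyl member one of -67.2 kcal/mol: a difference of 5.8 kcal/mol, and the trifluoromethyl member lies lower. In free energy the reaction energy of the hydrogen member is -44.6 kcal/mol and that of the trifluoromethyl member -49.7 kcal/mol: a difference of 5.1 kcal/mol, and the trifluoromethyl member lies lower. On paper, the trifluoromethyl member's reaction forwards and the hydrogen member's backwards add up to an exchange, whose energy is the trifluoromethyl member's reaction energy less the hydrogen member's. The shifts from electronic energy to free energy are +16.8 kcal/mol (the hydrogen member) and +17.5 kcal/mol (the trifluoromethyl member); that takes the difference from -5.8 kcal/mol to -5.1 kcal/mol: a change of 0.7 kcal/mol. In this class, where 40 pairs of 30 reactions are counted, one reaction energy shifts by 16.8 kcal/mol and a pair's difference by 0.5 kcal/mol (median sizes); in eight pairs out of ten the difference changes by 0.7 kcal/mol at most; for the 32 pairs that can be ranked in electronic energy, the ranking in free energy is the same in 29, reversed in none and too close to call in 3; the pairs counted for the class include this pair. For a pair of the class that was not counted, estimate the difference in free energy by the one in electronic energy; eight times out of ten the two lie within 0.7 kcal/mol; the ranking is kept in 29 of 32 ranked pairs; single reaction energies are shifted at least twice as much, 16.8 kcal/mol against 0.5 kcal/mol in the median; the 0.7 kcal/mol reflects how the differences scatter, not how accurate the harmonic treatment is. Carried over unchanged, this pair's difference would be off by 0.7 kcal/mol, within the 0.7 kcal/mol allowed; in electronic energy as in free energy, the lower reaction energy belongs to the trifluoromethyl member.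

How often such an estimate holds was counted on some computed cases of the class; for further cases it may hold less often.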